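The drawing comes first: `C[N:7](C)[N:3](C)[CH2:4][O:5]N>>C[N:7](C)[CH2:4][N:3](C)[O:5]N`. The forecaster thought of a dyotropic exchange at first sight. I check the drawing myself. In the reactant N7 sits on N3 and O5 sits on C4. In the product N7 sits on C4 and O5 sits on N3. N3 and C4 stay joined. Now I commit to the bond list. C4-N7 forms and N3-O5 forms. C4-O5 breaks and N3-N7 breaks.

Next comes the forecaster's reasoning on the cost. The forecaster pictured a four-membered arrangement of N3, C4, N7 and O5 at the transition state. It reasoned that two bonds would have to stretch before the new partners could overlap. The forecaster argued that the small ring would force poor, bent overlap. It thought the lone pairs on N3, N7 and O5 would help somewhat. The forecaster reasoned that N3 could push electron density toward C4 as the old bond to oxygen lengthened. It judged the dimethylamino nitrogen to be a good nucleophile for C4. The forecaster expected these effects to pull the barrier below that of a purely hydrocarbon shift. From these costs and helps it guessed one figure for the barrier.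

The forecaster then compared the bonds lost with the bonds gained. It expected a weak nitrogen-nitrogen bond and a strong carbon-oxygen bond to be traded for a strong carbon-nitrogen bond and a modest nitrogen-oxygen bond. It concluded that the step would be close to thermoneutral. The forecaster expected the transition state to sit near the middle of the path. It expected C4-N7 to be slightly longer than N3-O5 because carbon is the larger partner.

I turn to the calculation. The level is B3LYP-D3(BJ)/def2-SVP in the gas phase and the energies are given in electronic energy, unless something else is named; a barrier is counted from the minimum at the reactant end of the path. I take the height of the path first. For this exchange the calculation gives a barrier in electronic energy above the minimum at the reactant end of the path at B3LYP-D3(BJ)/def2-SVP in the gas phase that comes to 85.4 kcal/mol. The blind forecast of 45.0 kcal/mol for the barrier in electronic energy above the minimum at the reactant end of the path at B3LYP-D3(BJ)/def2-SVP in the gas phase was 40.4 kcal/mol too low.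

I go to the geometry of the saddle point. The optimised structure has a C4-N7 distance of 1.75 Å at the transition state. The forecast of 2.05 Å for C4-N7 was 0.30 Å too long. Its other new contact shows an N3-O5 distance of 2.22 Å. The forecast of 1.95 Å for N3-O5 was 0.27 Å too short. For scale I set beside these a C4-N7 distance of 1.43 Å at the product end of the path and an N3-O5 distance of 1.44 Å.

Now the two bonds that break. They start from a C4-O5 distance of 1.41 Å at the reactant end of the path and an N3-N7 distance of 1.41 Å. Then come a C4-O5 distance of 1.99 Å at the transition state and an N3-N7 distance of 1.87 Å.

Lengths alone leave me short of an answer. By bond order is meant the Wiberg bond order in the IAO basis, by charge the IAO charge. How far has each bond come? The forming pair shows a C4-N7 bond order of 0.55 at the transition state and an N3-O5 bond order of 0.20. The breaking pair shows a C4-O5 bond order of 0.29 and an N3-N7 bond order of 0.54. C4-N7 has made 52% of its change in bond order, and N3-O5 has made 16% of its change in bond order. C4-O5 has made 71% of its change in bond order, and N3-N7 has made 49% of its change in bond order. Along the path C4-O5 changes before N3-O5, and along the path N3-N7 changes before N3-O5. The path has a single stage. The four forming and breaking bonds have made 47% of their change in bond order on average at the transition state. The blind forecast that the transition state would be central holds: this is a central transition state.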